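`C[c:2]1[n:5][n:4][cH:1][n:6][n:7]1.Br[C:10]#[CH:9]>>C[C@:2]12[N:5]=[N:4][C@H:1]([N:6]=[N:7]1)[CH:9]=[C:10]2Br`

`C[c:2]1[n:5][n:4][cH:1][n:6][n:7]1.[CH:10]#[CH:9]>>C[C@@:2]12[N:5]=[N:4][C@@H:1]([N:6]=[N:7]1)[CH:9]=[CH:10]2`

The two reactions drawn here belong to one class: read from left to right, each is a Diels-Alder reaction of an azine with an alkyne.

The single change between the two structures is on the alkyne: the bromo member has a bromine atom on C10, and the hydrogen member has a hydrogen atom there. The rest of the drawing is the same in both. C10 is itself a reacting atom, one of the two alkyne carbons that picks up a new bond. The azine is a methyl tetrazine, a six-membered ring of four nitrogens and two carbons. C2 carries the methyl group and C1 carries a hydrogen; they sit opposite each other, with N5 and N4 on one side and N7 and N6 on the other. The alkyne is bromoacetylene in the bromo member and acetylene in the hydrogen member, and C9 carries a hydrogen in both. Two bonds form, C2-C10 and C1-C9, and none breaks as drawn. The ring bonds C2-N5, C2-N7, N4-C1 and N6-C1 drop to single bonds, N5-N4 and N7-N6 rise to double bonds, and C10-C9 drops to a double bond. Each product is a bicyclic system with C1 and C2 as bridgeheads, joined by three two-atom bridges: N5-N4, N7-N6 and C10-C9. In the bromo member's product the bromine stays on C10, next to the methyl-bearing bridgehead C2.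

The level and the medium stay the same throughout: B3LYP-D3(BJ)/def2-SVP, in the gas phase; for either member a barrier is the height above the separated molecules; which barrier is the lower is said only for gaps over 1.0 kcal/mol; each structure is optimised at B3LYP-D3(BJ)/def2-SVP, and the harmonic frequencies are computed on it at the same level; the zero-point-corrected energy is the electronic energy plus the zero-point energy of the harmonic vibrations.

For the bromo member the barrier in electronic energy is 15.5 kcal/mol, for the hydrogen member it is 14.2 kcal/mol; between the two lies a gap of 1.3 kcal/mol, the hydrogen member being the lower.

In the zero-point-corrected energy the barrier is 16.5 kcal/mol for the bromo member and 15.6 kcal/mol for the hydrogen member: 0.9 kcal/mol apart, and so too close to call.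

The bromo member's barrier moves by +1.0 kcal/mol from electronic energy to the zero-point-corrected energy, the hydrogen member's by +1.4 kcal/mol; the hydrogen member's barrier less the bromo member's makes a gap of -1.3 kcal/mol before the change and of -0.9 kcal/mol after, a move of 0.4 kcal/mol.

Over 150 counted pairs, made of 119 reactions of this class, the median size of a barrier's move is 1.2 kcal/mol, that of a gap's move 0.2 kcal/mol; 0.3 kcal/mol or less is the move of eight gaps in ten; of the 74 pairs with a called gap in electronic energy the order is the same in the zero-point-corrected energy for 73, the other way round for none and too close to call for 1; this pair is among those counted.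

Should a further pair of this class come up, the gap in electronic energy stands for the gap in the zero-point-corrected energy, give or take 0.3 kcal/mol in eight cases of ten; a single barrier is another matter: its median move, 1.2 kcal/mol, is at least twice the gap's, 0.2 kcal/mol; these numbers are on the change of the kind of energy alone, not on how true the harmonic treatment is.

Here the gap moves by 0.4 kcal/mol, which is beyond the allowance of 0.3 kcal/mol; the pair's order, called in electronic energy, comes too close to call in the zero-point-corrected energy.

How often such an estimate holds was counted on some computed cases of the class; for further cases it may hold less often.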